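What can be trusted before any number arrives? Only the drawing. In `C[C:3](=O)[O:8][NH:1][OH:7]` a methyl group and a carbonyl oxygen sit on C3, C3 is joined to O8, O8 to N1, and N1 carries one hydrogen and the hydroxyl oxygen O7. The reaction as drawn is `C[C:3](=O)[O:8][NH:1][OH:7]>>C[C:3](=O)[OH:7].[O:8]=[NH:1]`. Set the two sides against each other and the changes can be read off. C3-O7 forms, C3-O8 breaks, N1-O7 breaks, and N1-O8 rises to a double bond. No hydrogen changes its atom: the one on O7 stays there, and so does the one on N1. At the transition state the reacting atoms C3, O7, N1 and O8 form a ring of four atoms.

What the drawing leaves open has to be asked plainly. Where on the path does the transition state lie? Do the bonds change together or one after the other? How high is the barrier, and how do the two ends of the path stand relative to each other?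

Answers need conventions, so these come now. Energies are given in electronic energy at B3LYP-D3(BJ)/def2-SVP in the gas phase, unless something else is named, and a barrier is counted from the minimum at the reactant end of the path. Also, by bond order is meant the Wiberg bond order in the IAO basis.

Begin with the gap between C3 and O7 and with the two bonds that must break. At 1% of the stretch of the path in which the bonds change the electronic energy at B3LYP-D3(BJ)/def2-SVP in the gas phase is 13.1 kcal/mol above the minimum at the reactant end of the path, with C3-O7 at 2.45 Å (bond order 0.02), C3-O8 at 1.40 Å (0.94), N1-O7 at 1.42 Å (1.01).

Any claim about the transition state needs its position. Where does it lie? The transition state lies at 58% of the stretch of the path in which the bonds change, and judged by how far the bond changes have come, the transition state is central. What do the same three bonds look like in that ring of four atoms? At 58% of the stretch of the path in which the bonds change the electronic energy at B3LYP-D3(BJ)/def2-SVP in the gas phase is 51.5 kcal/mol above the minimum at the reactant end of the path, with C3-O7 at 1.86 Å (bond order 0.43), C3-O8 at 1.87 Å (0.39), N1-O7 at 1.83 Å (0.54). Which of them has come the furthest there? At the transition state, C3-O7 is less advanced than C3-O8, and at the transition state, N1-O7 is less advanced than C3-O8.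

How high is this top? The climb comes out as a barrier of 51.5 kcal/mol in electronic energy above the minimum at the reactant end of the path at B3LYP-D3(BJ)/def2-SVP in the gas phase. Beside it stands a barrier of 55.4 kcal/mol in electronic energy above the minimum at the reactant end of the path at ωB97M-V/def2-TZVP//B3LYP-D3(BJ)/def2-SVP in the gas phase.

Now the sequence, which a single snapshot cannot give. Do C3-O8 and C3-O7 move as a pair? Along the path C3-O7 lags behind C3-O8. How many stages does the path have? The path runs in one stage. The three bonds can then be checked one by one: C3-O8 reaches half of its change at 47% of the stretch of the path in which the bonds change, C3-O7 reaches half of its change at 66% of that stretch, and N1-O7 reaches half of its change at 59% of that stretch.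

One more check remains. How much of the old bonding is left toward the close of the stretch, and how much of the new bond stands there? At 97% of the stretch of the path in which the bonds change the electronic energy at B3LYP-D3(BJ)/def2-SVP in the gas phase is 16.1 kcal/mol above the minimum at the reactant end of the path, with C3-O7 at 1.42 Å (bond order 0.97), C3-O8 at 2.25 Å (0.05), N1-O7 at 2.22 Å (0.06). At 97% of that stretch the path is not yet at its end: the energy there lies 19.0 kcal/mol above the minimum at the product end of the path. The whole path has a reaction energy of -2.9 kcal/mol in electronic energy between the minima at the two ends of the path at B3LYP-D3(BJ)/def2-SVP in the gas phase.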